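Take the groups on the reacting atoms in `C[C:2]#[N+:5][C-:8](c1ccccc1Cl)[CH:3]=[CH2:6]>>C[C:2]1=[N:5][C:8](c2ccccc2Cl)=[CH:3][CH2:6]1`. C2 carries a methyl group and is triply bonded to N5, which bears the formal positive charge. C8 bears the formal negative charge and a phenyl ring that has chlorine on the carbon beside the point of attachment. C8 is joined to N5 on one side and to the vinyl group, C3 and C6, on the other. C6 is a methylene end.

The product as drawn holds a five-membered ring. In it C2-C6 forms, C3-C6 drops to a single bond and C8-C3 rises to a double bond, while C2-N5 is drawn double. The step drawn here, read from left to right, is a 1,5-electrocyclisation of a C-vinyl nitrile ylide.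

How high is the barrier to this closure, and what number does that question call for? The level is ωB97M-V/def2-TZVP//B3LYP-D3(BJ)/def2-SVP in the gas phase and the energies are given in electronic energy, unless something else is named; a barrier is counted from the reactant at its lowest located minimum. On that footing the step has a barrier of 10.0 kcal/mol in electronic energy above the reactant at its lowest located minimum at ωB97M-V/def2-TZVP//B3LYP-D3(BJ)/def2-SVP in the gas phase.

What happens to this figure when the kind of energy changes? Zero-point energy is the vibrational energy that a molecule retains even in its lowest vibrational state. With this term the step has a barrier of 9.5 kcal/mol in electronic energy with zero-point energy above the reactant at its lowest located minimum at ωB97M-V/def2-TZVP//B3LYP-D3(BJ)/def2-SVP in the gas phase. Next in the series stands a barrier of 8.8 kcal/mol in enthalpy above the reactant at its lowest located minimum at ωB97M-V/def2-TZVP//B3LYP-D3(BJ)/def2-SVP in the gas phase. Then comes a barrier of 10.4 kcal/mol in free energy (harmonic, 1 atm) above the reactant at its lowest located minimum at ωB97M-V/def2-TZVP//B3LYP-D3(BJ)/def2-SVP in the gas phase. The treatment of the low modes brings a barrier of 10.2 kcal/mol in free energy (low modes after Grimme, 1 atm) above the reactant at its lowest located minimum at ωB97M-V/def2-TZVP//B3LYP-D3(BJ)/def2-SVP in the gas phase. The change of standard state gives a barrier of 10.4 kcal/mol in free energy (harmonic, 1 M) above the reactant at its lowest located minimum at ωB97M-V/def2-TZVP//B3LYP-D3(BJ)/def2-SVP in the gas phase and a barrier of 10.2 kcal/mol in free energy (low modes after Grimme, 1 M) above the reactant at its lowest located minimum at ωB97M-V/def2-TZVP//B3LYP-D3(BJ)/def2-SVP in the gas phase.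

What do other levels make of the same geometries? The barrier in electronic energy above the reactant at its lowest located minimum in the gas phase, always with the saddle point and the minima on both sides as optimised at B3LYP-D3(BJ)/def2-SVP, comes to 12.9 kcal/mol at B3LYP-D3(BJ)/def2-SVP, 11.7 kcal/mol at B3LYP-D3(BJ)/def2-TZVP, 12.3 kcal/mol at M06-2X/6-311+G(d,p), 12.2 kcal/mol at M06-2X/6-31G(d) and 10.0 kcal/mol at ωB97M-V/def2-TZVP. Each of the next three comparisons starts from the level of the geometry. First, set against B3LYP-D3(BJ)/def2-SVP, B3LYP-D3(BJ)/def2-TZVP//B3LYP-D3(BJ)/def2-SVP lowers the barrier, counted from the reactant at its lowest located minimum, by 1.2 kcal/mol, both in electronic energy in the gas phase. Next, set against B3LYP-D3(BJ)/def2-SVP, M06-2X/6-311+G(d,p)//B3LYP-D3(BJ)/def2-SVP moves the barrier, counted from the reactant at its lowest located minimum, by 0.6 kcal/mol, which counts as about the same, both in electronic energy in the gas phase. Likewise, set against B3LYP-D3(BJ)/def2-SVP, M06-2X/6-31G(d)//B3LYP-D3(BJ)/def2-SVP moves the barrier, counted from the reactant at its lowest located minimum, by 0.7 kcal/mol, which counts as about the same, both in electronic energy in the gas phase.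

And what does a continuum around the molecule do? In the calculation, going from the gas phase to the SMD (solvation model based on density) continuum model of acetonitrile at B3LYP-D3(BJ)/def2-SVP, in electronic energy, lowers the barrier, counted from the reactant at its lowest located minimum, by 1.1 kcal/mol. Two further continuum treatments remain: going from the gas phase to a conductor-like polarizable continuum model of toluene at B3LYP-D3(BJ)/def2-SVP, in electronic energy, moves the barrier, counted from the reactant at its lowest located minimum, by 0.5 kcal/mol, which counts as about the same, and going from the gas phase to the SMD (solvation model based on density) continuum model of toluene at B3LYP-D3(BJ)/def2-SVP, in electronic energy, moves the barrier, counted from the reactant at its lowest located minimum, by 0.3 kcal/mol, which counts as about the same.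

Where does the step lead? The closure has a reaction energy in electronic energy between the minima at the two ends of the path at ωB97M-V/def2-TZVP//B3LYP-D3(BJ)/def2-SVP in the gas phase that comes to -51.1 kcal/mol. It also has a reaction energy in electronic energy between the minima at the two ends of the path at B3LYP-D3(BJ)/def2-SVP in the gas phase that comes to -40.7 kcal/mol.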